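Five reacting atoms make up the ring at the saddle point of `[CH:6]#[N+:4][NH-:8].O=[N+]([O-])[C:9]1=[CH:3]CCCC1>>O=[N+]([O-])[C@@:9]12CCCC[C@@H:3]1[NH:8][N:4]=[CH:6]2`: C6, N4, N8, C3 and C9. The step drawn here, read from left to right, is a 1,3-dipolar cycloaddition of a nitrile imine to an alkene.

Reading the left side: in `[CH:6]#[N+:4][NH-:8]` the carbon C6 carries one hydrogen and a triple bond to N4, N4 bears the positive formal charge, and N8 bears the negative one along with its hydrogen. In `O=[N+]([O-])[C:9]1=[CH:3]CCCC1` the double bond C9-C3 lies in a six-membered carbon ring, the nitro group stands on C9, and C3 carries a hydrogen. Reading the right side, `O=[N+]([O-])[C@:9]12[CH:6]=[N:4][NH:8][C@H:3]1CCCC2` has C6 bonded to C9 and N8 bonded to C3: the two new bonds. C9-C3 drops to a single bond and stays in the carbon ring, which now shares that bond with the ring holding both nitrogens. Between C6 and N4 the drawing now has a double bond, and the formal charges on N4 and N8 are gone.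

Open questions for later me. How high does the saddle point stand above the separated molecules? How far apart do the barriers lie from level to level? And how much energy separates the two sides?

The saddle point and the minima on both sides were optimised at B3LYP-D3(BJ)/def2-SVP in gas phase; the other two levels, B3LYP/6-31G(d) and B3LYP-D3(BJ)/6-31G(d), are single points on those geometries. Here the level is B3LYP-D3(BJ)/def2-SVP in the gas phase, energies are told in electronic energy and a barrier is measured from the separated molecules, save where something else is named.

Shifts come ahead of the barriers in these notes. Taking the first single-point level, set against B3LYP-D3(BJ)/def2-SVP, B3LYP/6-31G(d)//B3LYP-D3(BJ)/def2-SVP raises the barrier, counted from the separated molecules, by 7.2 kcal/mol; both barriers are in electronic energy in the gas phase. For the second one, set against B3LYP-D3(BJ)/def2-SVP, B3LYP-D3(BJ)/6-31G(d)//B3LYP-D3(BJ)/def2-SVP moves the barrier, counted from the separated molecules, by 0.7 kcal/mol: the two values count as about the same; both barriers are in electronic energy in the gas phase.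

For the barriers themselves, on the geometries optimised at B3LYP-D3(BJ)/def2-SVP, the saddle point's and those of the minima on both sides, the barrier in electronic energy above the separated molecules in the gas phase comes to 3.1 kcal/mol at B3LYP-D3(BJ)/def2-SVP, 10.3 kcal/mol at B3LYP/6-31G(d) and 2.4 kcal/mol at B3LYP-D3(BJ)/6-31G(d).

Now the two sides of the step. For the reaction as drawn the calculation finds a reaction energy of -61.2 kcal/mol between the separate, relaxed molecules of the two sides, in electronic energy at B3LYP-D3(BJ)/def2-SVP in the gas phase. Next in the same order of levels stands a reaction energy of -53.7 kcal/mol between the separate, relaxed molecules of the two sides, in electronic energy at B3LYP/6-31G(d)//B3LYP-D3(BJ)/def2-SVP in the gas phase. Closing the row comes a reaction energy of -61.5 kcal/mol between the separate, relaxed molecules of the two sides, in electronic energy at B3LYP-D3(BJ)/6-31G(d)//B3LYP-D3(BJ)/def2-SVP in the gas phase.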